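Notes for later, starting at the reactant end of the path, where the two partners are unbonded to each other. The reaction as drawn is `COC(=O)[N:6]=[N+:3]=[N-:8].CNC(=O)[CH:9]=[CH2:5]>>CNC(=O)[C@@H:9]1[N:8]=[N:3][N:6](C(=O)OC)[CH2:5]1`. As drawn, from left to right, this step is a 1,3-dipolar cycloaddition of an azide to an alkene.

Reading the left side, the azide chain runs N6, N3, N8. N6 carries the ester carbonyl carbon with its methoxy group, N3 in the middle has the formal plus charge, and N8 at the terminus has the formal minus charge. In the alkene, C5 is the methylene end and C9 is the carbon that carries the amide carbonyl, whose nitrogen bears a methyl group.

Two bonds form: N6-C5 and N8-C9. C5-C9 drops to a single bond, and N6-N3 drops to a single bond too. N3-N8 is drawn double on both sides. The formal charges of N3 and N8 are gone on the right. The drawn product holds a five-membered ring. Going round it: C9, N8, N3, N6, C5, and back to C9. N6 is joined to N3 and C5 by single bonds there, and it keeps the ester group. C9 keeps the amide group and is a stereocentre, with its hydrogen, the amide carbonyl carbon, N8 and C5 as neighbours. Both carbonyl groups are untouched in the drawing.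

Next come the conventions. What follows is electronic energy at B3LYP-D3(BJ)/def2-SVP in the gas phase, with each barrier counted from the complex of the two partners, wherever nothing else is named. Also, by bond order is meant the Wiberg bond order in the IAO basis.

The pairs to watch are N6 with C5 and N8 with C9: 1% of the way along the stretch of the path in which the bonds change, the electronic energy at B3LYP-D3(BJ)/def2-SVP in the gas phase lies 12.1 kcal/mol above the complex of the two partners; N6-C5 measures 2.50 Å (bond order 0.06), N8-C9 measures 2.78 Å (0.04).

Where on the stretch does the transition state lie? The transition state is reached at 45% of the stretch of the path in which the bonds change. How high does it stand? The calculation gives a barrier that comes to 20.5 kcal/mol above the complex of the two partners, in electronic energy at B3LYP-D3(BJ)/def2-SVP in the gas phase. Beside it goes a barrier that comes to 24.6 kcal/mol above the complex of the two partners, in electronic energy at ωB97M-V/def2-TZVP//B3LYP-D3(BJ)/def2-SVP in the gas phase.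

Is this transition state early or late? Early or late is judged here by the bond orders: on average the two forming bonds have come 34% of their way at the transition state (early under 40%, late over 60%), which makes it early; the place on the way, in per cent of the stretch, is a second measure. Along the path the bonds change in one stage.

Back to N6-C5 and N8-C9: 100% of the way along the stretch of the path in which the bonds change, the electronic energy at B3LYP-D3(BJ)/def2-SVP in the gas phase lies 13.1 kcal/mol below the complex of the two partners; N6-C5 measures 1.53 Å (bond order 0.92), N8-C9 measures 1.58 Å (0.92).

The point at 100% of that stretch is not the path's end: its energy stands 8.0 kcal/mol above the minimum at the product end of the path. The step has a reaction energy that comes to -21.1 kcal/mol between the minima at the two ends of the path, in electronic energy at B3LYP-D3(BJ)/def2-SVP in the gas phase.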